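In `F[C:2]1=[CH:1][C@@H:7](c2ccccc2)[N:9]=[N:6][CH2:8]1>>F[C:2](/[CH:1]=[CH:7]\c1ccccc1)=[CH2:8].[N:9]#[N:6]`, a phenyl group and one hydrogen sit on the reacting carbon C7, two hydrogens sit on the reacting carbon C8, and a fluorine sits on C2, the ring neighbour of C8. As drawn, from left to right, this step is a retro-Diels-Alder loss of dinitrogen from a 3,6-dihydropyridazine to a diene. The reactant `F[C:2]1=[CH:1][C@@H:7](c2ccccc2)[N:9]=[N:6][CH2:8]1` is a six-membered ring of four carbons and two nitrogens, in the sequence C2, C1, C7, N9, N6, C8, with a drawn stereocentre at C7 and double bonds at C1-C2 and N6-N9. On the product side stand two separate molecules: the open-chain diene `F[C:2](/[CH:1]=[CH:7]\c1ccccc1)=[CH2:8]` and dinitrogen `[N:9]#[N:6]`. Two bonds break, C7-N9 and C8-N6. No atom pair is bonded in the products that was unbonded in the reactant. C7-C1 rises to a double bond and C2-C8 rises to a double bond, while C1-C2 drops to a single bond. N6-N9 rises to a triple bond. The carbon chain of the diene runs C8, C2, C1, C7, with a methylene end at C8. The stereocentre at C7 is gone, and the double bond C7-C1 is drawn with the phenyl group cis to C2.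

Each reaction energy is taken between the separate, relaxed molecules of the two sides; one set of geometries, optimised at B3LYP-D3(BJ)/def2-SVP, serves both levels; electronic energies in the gas phase are used throughout. This step's reaction energy reads -34.9 kcal/mol at B3LYP-D3(BJ)/def2-SVP and -37.6 kcal/mol at ωB97M-V/def2-TZVP; the shift is -2.7 kcal/mol. Within the class, over 345 counted steps, the shift has a median of -5.0 kcal/mol, eight of ten from -6.5 kcal/mol to -3.4 kcal/mol; among those counted, this step lies over that span. Given a further step of the class, the class's rule gives its reaction energy at ωB97M-V/def2-TZVP as the one at B3LYP-D3(BJ)/def2-SVP less 5.0 kcal/mol, usually to within 1.6 kcal/mol, as far as that span reaches from the median; the margin tells how well the one level can stand in for the other in this class, not how accurate either is. This step by the rule: -34.9 kcal/mol less 5.0 kcal/mol comes to -39.9 kcal/mol; the value computed at ωB97M-V/def2-TZVP is -37.6 kcal/mol; 2.3 kcal/mol apart, outside the margin.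

How often such an estimate holds was counted on some computed cases of the class; for further cases it may hold less often.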